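`C=[C:2]1[O:5][CH2:7]O[N:4]1C`

Four atoms carry the whole change: C2, O5, C7 and N4, and at the saddle point they form a ring of four atoms. What has to be known about them? Begin with the drawn reactant, `C=[C:2]1[O:5][CH2:7]O[N:4]1C`. It is a ring of five atoms in which C2 bears a methylene group outside the ring and is bonded to both O5 and N4, while C7 is a methylene link between O5 and a second oxygen, which in turn is bonded to N4. The products are `C[N:4]1O[CH2:7]1` and `C=[C:2]=[O:5]`. To get there, N4-C2 breaks and C7-O5 breaks, which releases the unit of C2 and O5 with its methylene group, and C2-O5 rises to a double bond. What is left closes on itself: C7-N4 forms, giving a ring of three atoms made of N4, C7 and the second oxygen.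

The structures say which bonds change. They are silent on the height of the climb, and a height means something only once its conventions are fixed. As for those, what follows is electronic energy at B3LYP-D3(BJ)/def2-SVP in the gas phase wherever nothing else is named, with each barrier counted from the minimum at the reactant end of the path.

How high is the barrier at the level that found the geometries? The saddle point stands for a 67.7 kcal/mol barrier in electronic energy above the minimum at the reactant end of the path at B3LYP-D3(BJ)/def2-SVP in the gas phase. What does the number become when the dispersion term is left out? The single points yield a 68.2 kcal/mol barrier in electronic energy above the minimum at the reactant end of the path at B3LYP/def2-SVP//B3LYP-D3(BJ)/def2-SVP in the gas phase. And with the third level on the same structures? Here the result is a 71.0 kcal/mol barrier in electronic energy above the minimum at the reactant end of the path at ωB97M-V/def2-TZVP//B3LYP-D3(BJ)/def2-SVP in the gas phase.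

Where do the products lie? The path ends with a reaction energy of 29.3 kcal/mol in electronic energy between the minima at the two ends of the path at B3LYP-D3(BJ)/def2-SVP in the gas phase. The next level returns a reaction energy of 27.7 kcal/mol in electronic energy between the minima at the two ends of the path at B3LYP/def2-SVP//B3LYP-D3(BJ)/def2-SVP in the gas phase, and the third returns a reaction energy of 26.8 kcal/mol in electronic energy between the minima at the two ends of the path at ωB97M-V/def2-TZVP//B3LYP-D3(BJ)/def2-SVP in the gas phase.

How far does the barrier move against the geometry's own level? On the dispersion term, at B3LYP-D3(BJ)/def2-SVP, in electronic energy, the D3(BJ) dispersion term moves the barrier, counted from the minimum at the reactant end of the path, by 0.4 kcal/mol, which counts as about the same. For the remaining level, going from B3LYP-D3(BJ)/def2-SVP to ωB97M-V/def2-TZVP//B3LYP-D3(BJ)/def2-SVP, in electronic energy in the gas phase, raises the barrier, counted from the minimum at the reactant end of the path, by 3.3 kcal/mol.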